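`CC(C)C[C:1](/[CH:6]=[C:3](/C)[O:2][CH:4]=O)=[O:7]>>CC(C)C/[C:1](=[CH:6]/[C:3](C)=[O:2])[O:7][CH:4]=O`

`C/[C:3](=[CH:6]/[C:1](c1ccco1)=[O:7])[O:2][CH:4]=O>>C[C:3](/[CH:6]=[C:1](/c1ccco1)[O:7][CH:4]=O)=[O:2]`

The two reactions shown share their class: either one, taken from left to right as drawn, is a 1,5-shift of an acyl group between the two oxygens of an enol ester of a 1,3-dicarbonyl compound.

One group is changed between the two structures: the isobutyl member has an isobutyl group on C1, and the 2-furyl member has a 2-furyl ring there. That ring has five atoms, one of them oxygen. It is joined to C1 through the ring carbon next to the ring oxygen, and the isobutyl group is joined through its methylene carbon.

The rest of the drawing is common to both reactions. On the left-hand side stands an enol ester that is also a ketone: C4, the carbon of a formyl group, is bonded to O2, O2 to C3, and C3 carries a double bond to C6, while C1 is the ketone carbon with O7 as its oxygen. On the right-hand side stands the isomer with C4 on O7 and a ketone at C3.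

O7-C4 forms and O2-C4 breaks. C1-C6 rises to a double bond, C3-O2 rises to a double bond, O7-C1 drops to a single bond and C6-C3 drops to a single bond.

On each side the changed group sits directly on C1, an atom whose bonds change, and next to O7 and C6. C6 lies between C1 and C3.

The four numbers rest on the structures optimised in the gas phase; reaction energies are ranked with their signs, the more negative being the lower, and not ranked at 1.0 kcal/mol or less apart; what is compared throughout is the electronic reaction energy at B3LYP-D3(BJ)/def2-SVP; right-hand side less left-hand side, taken between the reactant and the product, each at its lowest located minimum: that is either member's reaction energy.

The reaction energies in the gas phase are -0.9 kcal/mol (the isobutyl member) and 0.2 kcal/mol (the 2-furyl member); the isobutyl member's reaction energy is the lower of the two, by 1.1 kcal/mol.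

In a conductor-like polarizable continuum model of acetonitrile the reaction energy of the isobutyl member is -0.6 kcal/mol and that of the 2-furyl member 0.2 kcal/mol: a difference of 0.8 kcal/mol, too close to call.

On paper, the 2-furyl member's reaction forwards and the isobutyl member's backwards add up to an exchange, whose energy is the 2-furyl member's reaction energy less the isobutyl member's.

The step from the gas phase to the conductor-like model of acetonitrile changes the reaction energy of the isobutyl member by +0.3 kcal/mol and that of the 2-furyl member by 0.0 kcal/mol; with its sign, the difference is +1.1 kcal/mol before and +0.8 kcal/mol after the change, 0.3 kcal/mol apart.

From 222 reactions of this class 292 pairs were formed and counted: one reaction energy shifts by 0.2 kcal/mol and a pair's difference by 0.3 kcal/mol (median sizes); in eight pairs out of ten the difference changes by 0.9 kcal/mol at most; ranking is possible in the gas phase for 76 pairs: in the conductor-like model of acetonitrile the ranking comes out the same in 55, opposite in none, too close to call in 21; this pair is part of that count.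

In the case of one more pair from this class, take the difference in the conductor-like model of acetonitrile to be its value in the gas phase: within 0.9 kcal/mol of that value eight times out of ten; in 55 of the 76 ranked pairs the lower member stays the same; in this class one reaction energy alone shifts no more than a difference changes: 0.2 kcal/mol against 0.3 kcal/mol in the median; the 0.9 kcal/mol reflects how the differences scatter, not how accurate the continuum model is.

The rule, applied to this pair, misses by 0.3 kcal/mol, within the 0.9 kcal/mol allowed; in the gas phase the lower reaction energy belongs to the isobutyl member; in the conductor-like model of acetonitrile the call is too close.

How often such an estimate holds was counted on some computed cases of the class; for further cases it may hold less often.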